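What does "the barrier" mean for this step, and how high is it?

Start with the drawing: `N#Cc1ccc([C:5]#[N+:8][S-:4])cc1.CS[CH:1]=[CH2:2]>>CS[C@@H:1]1[S:4][N:8]=[C:5](c2ccc(C#N)cc2)[CH2:2]1`. C5 carries a benzene ring with a cyano group at its para position, and N8 links C5 to the terminal sulfur S4. On the alkene, C1 carries the methylthio group and C2 is a bare methylene end. The new bonds are C5-C2 and S4-C1, C2-C1 drops to a single bond, and C5-N8 drops from a triple to a double bond. The product holds a five-membered ring.

The step drawn here, read from left to right, is a 1,3-dipolar cycloaddition of a nitrile sulfide to an alkene.

From these structures one would expect the methylthio group to raise the occupied pi orbital of the alkene and push electron density toward C2. The forecaster reasoned that the cyano-bearing aryl group would lower the empty orbital of the dipole and make C5 the electrophilic carbon. It reasoned that this match of partners would lower the barrier. The forecaster thought the weak nitrogen-sulfur linkage would let the dipole bend cheaply toward the transition state. The forecaster reasoned that two sigma bonds would replace two pi bonds, one of them in a high-energy dipole. It expected a strongly negative reaction energy.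

Now for numbers. The level is ωB97M-V/def2-TZVP//B3LYP-D3(BJ)/def2-SVP in the gas phase and the energies are given in electronic energy, unless something else is named; a barrier is counted from the separated molecules.

The plain answer to your question is a barrier of 6.5 kcal/mol in electronic energy above the separated molecules at ωB97M-V/def2-TZVP//B3LYP-D3(BJ)/def2-SVP in the gas phase. The blind forecast of 10.0 kcal/mol for the barrier in electronic energy above the separated molecules at ωB97M-V/def2-TZVP//B3LYP-D3(BJ)/def2-SVP in the gas phase was 3.5 kcal/mol too high.

That is one kind of energy, so let us walk through the others. With the zero-point term the count stands at a barrier of 7.5 kcal/mol in electronic energy with zero-point energy above the separated molecules at ωB97M-V/def2-TZVP//B3LYP-D3(BJ)/def2-SVP in the gas phase. Enthalpy comes next, with a barrier of 7.1 kcal/mol in enthalpy above the separated molecules at ωB97M-V/def2-TZVP//B3LYP-D3(BJ)/def2-SVP in the gas phase. The free energy brings a barrier of 19.8 kcal/mol in free energy (harmonic, 1 atm) above the separated molecules at ωB97M-V/def2-TZVP//B3LYP-D3(BJ)/def2-SVP in the gas phase. The treatment of the low modes turns that into a barrier of 20.6 kcal/mol in free energy (low modes after Grimme, 1 atm) above the separated molecules at ωB97M-V/def2-TZVP//B3LYP-D3(BJ)/def2-SVP in the gas phase.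

The standard state of a free energy for dissolved molecules is each species at unit molar concentration, in place of unit pressure. On that footing the calculation has a barrier of 17.9 kcal/mol in free energy (harmonic, 1 M) above the separated molecules at ωB97M-V/def2-TZVP//B3LYP-D3(BJ)/def2-SVP in the gas phase. The low-mode version of it is a barrier of 18.7 kcal/mol in free energy (low modes after Grimme, 1 M) above the separated molecules at ωB97M-V/def2-TZVP//B3LYP-D3(BJ)/def2-SVP in the gas phase.

So far every count began from the separated molecules. The other zero is the complex of the two partners, the minimum at the reactant end of the path. From that minimum the calculation has a barrier of 14.6 kcal/mol in electronic energy above the complex of the two partners at ωB97M-V/def2-TZVP//B3LYP-D3(BJ)/def2-SVP in the gas phase. The same zero in free energy carries a barrier of 16.7 kcal/mol in free energy (harmonic, 1 M) above the complex of the two partners at ωB97M-V/def2-TZVP//B3LYP-D3(BJ)/def2-SVP in the gas phase. Counted from the complex of the two partners the barrier in electronic energy at B3LYP-D3(BJ)/def2-SVP in the gas phase is 10.3 kcal/mol higher than counted from the separated molecules. One caution: in a basis of this size each partner borrows the other's basis functions once the two are close, which lowers the complex and the transition state by a few kcal/mol against the separated molecules (basis-set superposition).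

Last comes where the step leads. The path ends with a reaction energy of -46.2 kcal/mol in electronic energy between the minima at the two ends of the path at ωB97M-V/def2-TZVP//B3LYP-D3(BJ)/def2-SVP in the gas phase. The smaller basis gives a reaction energy of -36.0 kcal/mol in electronic energy between the minima at the two ends of the path at B3LYP-D3(BJ)/def2-SVP in the gas phase. The two sides also show a reaction energy of -55.5 kcal/mol in electronic energy between the separate, relaxed molecules of the two sides at ωB97M-V/def2-TZVP//B3LYP-D3(BJ)/def2-SVP in the gas phase. On the energy of the whole step, the blind forecast of -48.0 kcal/mol for the reaction energy in electronic energy between the separate, relaxed molecules of the two sides at ωB97M-V/def2-TZVP//B3LYP-D3(BJ)/def2-SVP in the gas phase was 7.5 kcal/mol too high.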